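`Cl[C:2]1=[CH:8][CH:1]=[CH:3]C1.C=C[CH:7]=[O:4]`

The ring in which the bonds change holds six atoms at the saddle point, C3, C1, C8, C2, O4 and C7, and the reaction as drawn is `Cl[C:2]1=[CH:8][CH:1]=[CH:3]C1.C=C[CH:7]=[O:4]>>C=C[C@@H:7]1[C@@H:3]2C[C@@:2](Cl)([CH:8]=[CH:1]2)[O:4]1`. The step drawn here, read from left to right, is a hetero-Diels-Alder reaction of a diene with a heterodienophile. The diene is `Cl[C:2]1=[CH:8][CH:1]=[CH:3]C1`, a five-membered ring: C2 bears chlorine and is double-bonded to C8, C8 is joined to C1, C1 is double-bonded to C3, and an unlabelled methylene carbon links C3 to C2. C8, C1 and C3 each carry one hydrogen. The heterodienophile is `C=C[CH:7]=[O:4]`, propenal, whose C7 carries a hydrogen and a vinyl group and is double-bonded to O4. Two bonds form: C3-C7 forms, and C2-O4 forms. C7-O4 drops to a single bond. C3-C1 drops to a single bond, C8-C2 drops to a single bond, and C1-C8 rises to a double bond. The saddle point is exo, with the vinyl group as the reference. In the product, `C=C[C@H:7]1[O:4][C@:2]2(Cl)[CH:8]=[CH:1][C@H:3]1C2`, O4 and C7 span C2 and C3 as a new bridge; C2 now bears chlorine and O4, and C7 bears the vinyl group, a hydrogen, O4 and C3. B3LYP-D3(BJ)/def2-SVP, gas phase, for energies, geometries and harmonic frequencies alike; in this class two molecules meet at the saddle point, and both barriers count from the separated molecules. To the electronic barrier is added the change in zero-point energy, the energy that a molecule's vibrations keep even at absolute zero. This step has an electronic barrier of 19.6 kcal/mol; with zero-point energy it stands at 21.5 kcal/mol: a correction of +1.9 kcal/mol. Counted over 630 of the class's steps, the correction has a median of +2.0 kcal/mol; the middle four fifths reach from +1.4 kcal/mol to +2.5 kcal/mol; the step told here lies inside that range. A margin of 0.6 kcal/mol around the electronic barrier plus 2.0 kcal/mol took in at least four in five of these steps: keep it for a further step. Checked on this step itself: 21.6 kcal/mol from the rule, 21.5 kcal/mol from the calculation, a distance of 0.1 kcal/mol, inside the margin.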